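I start from the drawings. The amino member is `C=C(C)C(=O)NN`, the hydroxy member is `C=C(C)C(=O)NO`. Labelled, the step of the amino member is `C[C:8]([C:6](=[O:5])[NH:7]N)=[CH2:9]>>C[C:8](=[C:6]=[O:5])[CH2:9][NH:7]N`. N7 is bonded to the carbonyl carbon C6. C6 carries O5 and is joined to C8. C8 holds a methyl group and the methylene end C9. N7-C6 breaks. A new bond joins N7 to C9. The reacting atoms form a ring of four atoms at the transition state. The product is a ketene, `CC(=C=O)CNN` or `CC(=C=O)CNO`.

What is changed? Only the group on N7, amino or hydroxy. It sits directly on the atom that gives up one bond and takes on another.

Now the expectation from the structures alone. The forecaster pictured N7 bridging the two carbons and giving its lone pair into the carbon frame. The forecaster reasoned that an amino group would leave N7 with more electron density than a hydroxy group would. It reasoned that the hydroxy group would pull density away from N7 and should make it a poorer donor toward C9. The forecaster thought that the hydroxy reactant might also be steadied by a contact to the carbonyl oxygen, which would have to be given up. The forecaster expected the amino member to have the lower barrier. It thought the gap would be limited, since the change was thought to be one atom away from the migrating nitrogen.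

I need a convention: energies are given in electronic energy at ωB97M-V/def2-TZVP//B3LYP-D3(BJ)/def2-SVP in the gas phase, unless something else is named, and a barrier is counted from the minimum at the reactant end of the path. On which member: the blind forecast that the amino member would have the lower barrier does not hold: the barrier in electronic energy above the minimum at the reactant end of the path at ωB97M-V/def2-TZVP//B3LYP-D3(BJ)/def2-SVP in the gas phase for the hydroxy member, 55.5 kcal/mol, is lower than that for the amino member, 61.6 kcal/mol. The blind forecast of 2.0 kcal/mol for the gap by which the amino member would lie below the other, both barriers taken in electronic energy above the minimum at the reactant end of the path at ωB97M-V/def2-TZVP//B3LYP-D3(BJ)/def2-SVP in the gas phase, came out 8.1 kcal/mol too large. I fix the difference before moving on: the barrier in electronic energy above the minimum at the reactant end of the path at ωB97M-V/def2-TZVP//B3LYP-D3(BJ)/def2-SVP in the gas phase of the hydroxy member lies 6.1 kcal/mol below that of the amino member.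

Now the two transition states. For what follows, by bond order is meant the Wiberg bond order in the IAO basis, by charge the IAO charge, at B3LYP-D3(BJ)/def2-SVP. The group sits on N7. I ask about the new bond to C9: the share of its change in bond order that C9-N7 has made at the transition state of the amino member, 55%, and the share of its change in bond order that N7-C9 has made at the transition state of the hydroxy member, 55%, are about the same. Then the bond being given up: the share of its change in bond order that N7-C6 has made at the transition state of the amino member, 30%, and that at the transition state of the hydroxy member, 29%, are about the same. Within the hydroxy member, N7-C9 is further along than N7-C6 at the transition state of the hydroxy member. As for position on the path, the transition state is central in both members.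

Charges next, beginning at the substituted atom: the charge on N7 at the transition state of the hydroxy member, -0.06 e, is more positive than that at the transition state of the amino member, -0.14 e. At the carbonyl carbon, the charge on C6 at the transition state of the amino member, 0.34 e, and that at the transition state of the hydroxy member, 0.34 e, are about the same. At the methylene end, the charge on C9 at the transition state of the amino member, -0.12 e, and that at the transition state of the hydroxy member, -0.13 e, are about the same.

Where does the step end? The computed end points say that the reaction energy in electronic energy between the minima at the two ends of the path at ωB97M-V/def2-TZVP//B3LYP-D3(BJ)/def2-SVP in the gas phase for the hydroxy member, 20.6 kcal/mol, is lower than that for the amino member, 25.9 kcal/mol.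

I finish with the barriers at the level of the geometries. The amino member has a barrier for the amino member of 59.6 kcal/mol in electronic energy above the minimum at the reactant end of the path at B3LYP-D3(BJ)/def2-SVP in the gas phase. The hydroxy member has a barrier for the hydroxy member of 54.2 kcal/mol in electronic energy above the minimum at the reactant end of the path at B3LYP-D3(BJ)/def2-SVP in the gas phase.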